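Two new bonds have to be made in the step `COC(=O)[C:5](S(C)(=O)=O)=[N+:8]=[N-:1].FC(F)(F)C[C:4]#[CH:6]>>COC(=O)[C@:5]1(S(C)(=O)=O)[N:8]=[N:1][CH:6]=[C:4]1CC(F)(F)F`: C5-C4 and N1-C6. No bond breaks outright, but C5-N8 drops to a single bond, and C4-C6 goes from a triple bond to a double bond. On the left side, C5 carries the ester group and the methylsulfonyl group, N8 bears the formal positive charge and N1 the formal negative charge. In the other reactant, C4 carries the methylene linked to the trifluoromethyl group, and C6 is the alkyne carbon with a hydrogen. In the product, C5, N8, N1, C6 and C4 make up a five-membered ring, and C5 keeps both of its groups. As drawn, from left to right, this step is a 1,3-dipolar cycloaddition of a diazo compound to an alkyne.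

The reacting atoms form a ring of five atoms at the saddle point, where the ester carbonyl group is s-trans to the reacting C5-N8 double bond. This saddle point and the minima on both sides were optimised at B3LYP-D3(BJ)/def2-SVP, and every other level in this discussion is a single point on those geometries. How high is the barrier of this step, and how far does that number differ from level to level? The level is B3LYP-D3(BJ)/def2-SVP in the gas phase and the energies are given in electronic energy, unless something else is named; a barrier is counted from the separated molecules.

The other levels run from one functional to the next, and the last two share a functional and differ in basis set. What does each of them do to the barrier? Going from B3LYP-D3(BJ)/def2-SVP to PBE0-D3(BJ)/def2-TZVP//B3LYP-D3(BJ)/def2-SVP, in electronic energy in the gas phase, raises the barrier, counted from the separated molecules, by 6.1 kcal/mol. Next in line, going from B3LYP-D3(BJ)/def2-SVP to ωB97M-V/def2-TZVP//B3LYP-D3(BJ)/def2-SVP, in electronic energy in the gas phase, raises the barrier, counted from the separated molecules, by 7.7 kcal/mol. Of the two levels that remain, the calculation has this for the one: going from B3LYP-D3(BJ)/def2-SVP to ωB97X-D/6-311+G(d,p)//B3LYP-D3(BJ)/def2-SVP, in electronic energy in the gas phase, raises the barrier, counted from the separated molecules, by 7.9 kcal/mol. For the other, going from B3LYP-D3(BJ)/def2-SVP to ωB97X-D/def2-TZVP//B3LYP-D3(BJ)/def2-SVP, in electronic energy in the gas phase, raises the barrier, counted from the separated molecules, by 11.6 kcal/mol.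

What, then, are the barriers themselves? Keeping the structures of the saddle point and of the minima on both sides as B3LYP-D3(BJ)/def2-SVP gave them, the barrier in electronic energy above the separated molecules in the gas phase is 11.1 kcal/mol at B3LYP-D3(BJ)/def2-SVP, 17.1 kcal/mol at PBE0-D3(BJ)/def2-TZVP, 18.8 kcal/mol at ωB97M-V/def2-TZVP, 19.0 kcal/mol at ωB97X-D/6-311+G(d,p) and 22.7 kcal/mol at ωB97X-D/def2-TZVP.

The step as a whole is a separate question: what reaction energy belongs to each level, taken in the same order? The calculation starts from a reaction energy in electronic energy between the separate, relaxed molecules of the two sides at B3LYP-D3(BJ)/def2-SVP in the gas phase that comes to -53.5 kcal/mol. Next in line stands a reaction energy in electronic energy between the separate, relaxed molecules of the two sides at PBE0-D3(BJ)/def2-TZVP//B3LYP-D3(BJ)/def2-SVP in the gas phase that comes to -51.2 kcal/mol. The level after that yields a reaction energy in electronic energy between the separate, relaxed molecules of the two sides at ωB97M-V/def2-TZVP//B3LYP-D3(BJ)/def2-SVP in the gas phase that comes to -49.1 kcal/mol. For the two levels that share a functional, the values are a reaction energy in electronic energy between the separate, relaxed molecules of the two sides at ωB97X-D/6-311+G(d,p)//B3LYP-D3(BJ)/def2-SVP in the gas phase that comes to -51.0 kcal/mol and a reaction energy in electronic energy between the separate, relaxed molecules of the two sides at ωB97X-D/def2-TZVP//B3LYP-D3(BJ)/def2-SVP in the gas phase that comes to -46.2 kcal/mol.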